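Study notes, one step, kept for later. On seeing `C[C@H:5]1[C:3](=[O:2])[CH2:4][CH:1]=[C:9]1c1ccccc1>>C/[CH:5]=[C:9](\c1ccccc1)[CH:1]=[CH2:4].[C-:3]#[O+:2]`, the forecaster thought of the two strong single bonds at C3 that would have to stretch.

As drawn, from left to right, this step is a cheletropic loss of carbon monoxide from a cyclic ketone to a diene.

Reading the drawing: the ring has five atoms, in the order C3, C4, C1, C9, C5. C3 carries the carbonyl oxygen O2, C4 is a methylene carbon, C5 bears the methyl group and C9 bears the phenyl group. C1 and C9 share the ring double bond. C5-C3 and C4-C3 break, C5-C9 and C1-C4 rise to double bonds, C9-C1 drops to a single bond, and C3 leaves with O2 as carbon monoxide.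

Back to the forecast. The forecaster reasoned that the new pi system and the triple bond of carbon monoxide would pay back only after that stretching. It reasoned that the phenyl group on C9 and the methyl group on C5 would stabilise the emerging diene. It also reasoned that any partial radical or allylic character at the C5-C9 end would be stabilised. The forecaster expected a barrier somewhat under that of the unsubstituted ring. The forecaster expected the same asymmetry to make the transition state unsymmetric. C5-C3 should be further along than C4-C3, since its cleavage would place character on a tertiary centre next to the phenyl-bearing carbon. C4-C3 should leave behind a plain secondary carbon. The forecaster judged the transition state central because it pictured both bonds stretched and the diene pi system partly formed.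

Now the calculation, geometry before energy. The saddle point has a single imaginary frequency of 488i cm-1. In that mode, C5-C3 makes up 45% of the stretching of the two breaking bonds in the imaginary mode, and C4-C3 makes up 55% of the stretching of the two breaking bonds in the imaginary mode.

Start with C5-C3, the ring bond to the methyl-bearing carbon. The optimised structures have a C5-C3 distance of 1.54 Å at the reactant end of the path and a C5-C3 distance of 2.11 Å at the transition state. The forecast of 2.25 Å for C5-C3 was 0.14 Å too long, which counts as a hit.

Next, C4-C3, the ring bond to the methylene carbon. The path takes it from a C4-C3 distance of 1.53 Å at the reactant end of the path to a C4-C3 distance of 2.13 Å at the transition state. The forecast of 2.05 Å for C4-C3 was 0.08 Å too short, which counts as a hit.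

How far have these two bonds come? Bond orders are Wiberg bond orders in the IAO basis and charges are IAO charges, at B3LYP-D3(BJ)/def2-SVP. The computed values are a bond order of 0.41 for C5-C3 at the transition state and a bond order of 0.40 for C4-C3. The two breaking bonds have made 58% of their change in bond order on average. The blind forecast that the transition state would be central holds: the saddle point is central.

Any gap between the two breaking bonds? C4-C3 and C5-C3 are about equally far along at the transition state. Along the path C4-C3 and C5-C3 change together, and along the path the bonds change in one stage.

What about the rest of the ring? The same structure has a bond order of 1.34 for C5-C9 at the transition state, a bond order of 1.43 for C1-C4 and a bond order of 1.38 for C9-C1. The departing carbonyl shows a bond order of 2.24 for C3-O2.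

Charges next, each atom beside itself. The leaving carbon appears as C3 with a charge of 0.39 e at the reactant end of the path and C3 with a charge of 0.20 e at the transition state. Its neighbour bearing the methyl group appears as C5 with a charge of -0.15 e at the reactant end of the path and C5 with a charge of -0.10 e at the transition state. The methylene neighbour appears as C4 with a charge of -0.30 e at the reactant end of the path and C4 with a charge of -0.28 e at the transition state.

On to the energies. The level is ωB97M-V/def2-TZVP//B3LYP-D3(BJ)/def2-SVP in the gas phase and the energies are given in electronic energy, unless something else is named; a barrier is counted from the minimum at the reactant end of the path. The diene and carbon monoxide together stand at a reaction energy of 25.5 kcal/mol in electronic energy between the minima at the two ends of the path at ωB97M-V/def2-TZVP//B3LYP-D3(BJ)/def2-SVP in the gas phase.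

Going from the gas phase to a conductor-like polarizable continuum model of toluene at B3LYP-D3(BJ)/def2-SVP, in electronic energy, raises the barrier, counted from the reactant at its lowest located minimum, by 1.2 kcal/mol. Going from the gas phase to a conductor-like polarizable continuum model of acetonitrile at B3LYP-D3(BJ)/def2-SVP, in electronic energy, raises the barrier, counted from the reactant at its lowest located minimum, by 2.2 kcal/mol.

Last, the climb across the functionals. The barrier in electronic energy above the minimum at the reactant end of the path in the gas phase, always with the saddle point and the minima on both sides as optimised at B3LYP-D3(BJ)/def2-SVP, comes to 53.7 kcal/mol at B3LYP-D3(BJ)/def2-SVP, 49.8 kcal/mol at B3LYP-D3(BJ)/def2-TZVP, 56.7 kcal/mol at PBE0-D3(BJ)/def2-TZVP, 61.8 kcal/mol at ωB97X-D/def2-SVP and 55.8 kcal/mol at ωB97M-V/def2-TZVP. The blind forecast of 43.0 kcal/mol for the barrier in electronic energy above the minimum at the reactant end of the path at ωB97M-V/def2-TZVP//B3LYP-D3(BJ)/def2-SVP in the gas phase was 12.8 kcal/mol too low.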